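`C/[CH:1]=[CH:4]/[CH:6]=[CH:9]/Cl.O=C(C(F)(F)F)[CH:7]=[CH2:2]`

Student: How high is the barrier of this cycloaddition, and how does the number depend on the level at which I ask?

Tutor: Begin with the ring of atoms in which the bonds change. At the saddle point the reacting atoms C1, C4, C6, C9, C2 and C7 form a ring of six, and its shape is exo, with the diene s-cis. The diene is `C/[CH:1]=[CH:4]/[CH:6]=[CH:9]/Cl`: C1 bears the methyl group, C9 bears the chlorine, and C4 and C6 lie between them. Its partner is `O=C(C(F)(F)F)[CH:7]=[CH2:2]`, where C2 is the methylene end and C7 bears the trifluoroacetyl group. Now read the bonds off the product `C[C@@H:1]1[CH:4]=[CH:6][C@H:9](Cl)[CH2:2][C@H:7]1C(=O)C(F)(F)F`. C1-C7 forms and C9-C2 forms, so the two ends of the diene are tied to the two alkene carbons. C1-C4 drops to a single bond, C6-C9 drops to a single bond, and C7-C2 drops to a single bond. C4-C6 rises to a double bond. The product is a cyclohexene that carries the methyl group, the chlorine and the trifluoroacetyl group.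

That is what the drawings tell us. How high is the saddle point above the two molecules, and how far below them does the product lie? For this we need a convention: energies are given in electronic energy at B3LYP-D3(BJ)/def2-SVP in the gas phase, unless something else is named, and a barrier is counted from the separated molecules. The saddle point and the minima on both sides were optimised at that level, and every other level is a single point on those structures.

At the geometry's own level the calculation finds a 6.1 kcal/mol barrier in electronic energy above the separated molecules at B3LYP-D3(BJ)/def2-SVP in the gas phase. For the product side it comes to a -45.9 kcal/mol reaction energy in electronic energy between the separate, relaxed molecules of the two sides at B3LYP-D3(BJ)/def2-SVP in the gas phase.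

What does the next level, named alike apart from one term, give? The answer is a 16.8 kcal/mol barrier in electronic energy above the separated molecules at B3LYP/def2-SVP//B3LYP-D3(BJ)/def2-SVP in the gas phase. As for the shift, set against B3LYP-D3(BJ)/def2-SVP, B3LYP/def2-SVP//B3LYP-D3(BJ)/def2-SVP raises the barrier, counted from the separated molecules, by 10.7 kcal/mol, both in electronic energy in the gas phase. The reaction energy there is a -35.4 kcal/mol reaction energy in electronic energy between the separate, relaxed molecules of the two sides at B3LYP/def2-SVP//B3LYP-D3(BJ)/def2-SVP in the gas phase.

Next come the two remaining levels, one basis set after the other. The one comes out with a 10.0 kcal/mol barrier in electronic energy above the separated molecules at M06-2X/6-31G(d)//B3LYP-D3(BJ)/def2-SVP in the gas phase, beside a -50.9 kcal/mol reaction energy in electronic energy between the separate, relaxed molecules of the two sides at M06-2X/6-31G(d)//B3LYP-D3(BJ)/def2-SVP in the gas phase. Set against B3LYP-D3(BJ)/def2-SVP, M06-2X/6-31G(d)//B3LYP-D3(BJ)/def2-SVP raises the barrier, counted from the separated molecules, by 3.8 kcal/mol, both in electronic energy in the gas phase. The other yields an 11.1 kcal/mol barrier in electronic energy above the separated molecules at M06-2X/6-311+G(d,p)//B3LYP-D3(BJ)/def2-SVP in the gas phase, beside a -48.2 kcal/mol reaction energy in electronic energy between the separate, relaxed molecules of the two sides at M06-2X/6-311+G(d,p)//B3LYP-D3(BJ)/def2-SVP in the gas phase. Set against B3LYP-D3(BJ)/def2-SVP, M06-2X/6-311+G(d,p)//B3LYP-D3(BJ)/def2-SVP raises the barrier, counted from the separated molecules, by 5.0 kcal/mol, both in electronic energy in the gas phase.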